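Look with me at the reaction as drawn, and start with what sits on the reacting atoms: `[N-:5]=[N+:2]=[O:6].CC(=O)C1=CC(=O)[CH:3]=[CH:8]C1=O>>CC(=O)C1=CC(=O)[C@H:3]2[N:5]=[N:2][O:6][C@H:8]2C1=O`. The step drawn here, read from left to right, is a 1,3-dipolar cycloaddition of nitrous oxide to an alkene.

On the left you have two molecules. One is nitrous oxide, a chain of three atoms: N5 at one end with the negative formal charge, N2 in the centre with the positive one, and O6 at the other end. The other is a six-membered carbon ring with two ring carbonyl groups, two carbon-carbon double bonds and an acetyl group on one ring carbon. Which carbons react? C3 and C8, the two ends of the ring double bond that carries no acetyl group. Each bears one hydrogen and is bonded to a ring carbonyl carbon. What lies beyond those carbonyl groups? Beyond the one at C8 stands the ring carbon with the acetyl group; beyond the one at C3 stands the second ring double bond.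

On the right you have one molecule. What is new? N5-C3 forms and O6-C8 forms, closing a ring of five atoms, C3, N5, N2, O6 and C8, fused to the six-membered ring at C3 and C8. What is gone? O6-N2 drops to a single bond, C8-C3 drops to a single bond, and the formal charges are gone. C3 and C8 are drawn as stereocentres.

Electronic energies in the gas phase are used throughout; each reaction energy is taken between the separate, relaxed molecules of the two sides; both levels are run on one set of geometries, from B3LYP-D3(BJ)/def2-SVP. This step's reaction energy is 9.7 kcal/mol at B3LYP/def2-SVP and 4.8 kcal/mol at B3LYP-D3(BJ)/def2-SVP; the shift is -4.9 kcal/mol. For this class (152 counted steps), the median shift is -5.1 kcal/mol, with eight of ten between -6.3 kcal/mol and -3.9 kcal/mol; this step, one of those counted, lies inside that span. For a further step in this class, take 5.1 kcal/mol off its reaction energy at B3LYP/def2-SVP to estimate the one at B3LYP-D3(BJ)/def2-SVP, with a margin of 1.2 kcal/mol, that span's farthest reach from its median; that margin is on the change of level alone. For this step the rule yields 9.7 kcal/mol less 5.1 kcal/mol, that is 4.6 kcal/mol; the calculation at B3LYP-D3(BJ)/def2-SVP has 4.8 kcal/mol; the difference, 0.2 kcal/mol, is inside the margin.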